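How far does the barrier of a step like this one depend on the kind of calculation, and what do I allow for on the next step of its kind?

Let us begin with what sits at the reacting atoms in the drawing: `C=CC[N+:5](=[CH2:8])[O-:9].FC(F)(F)C(F)(F)[CH:1]=[CH2:2]>>C=CC[N:5]1[CH2:8][C@H:1](C(F)(F)C(F)(F)F)[CH2:2][O:9]1`.

The step drawn here, read from left to right, is a 1,3-dipolar cycloaddition of a nitrone to an alkene.

Take the nitrone first, `C=CC[N+:5](=[CH2:8])[O-:9]`. Its nitrogen, N5, has a formal positive charge and three neighbours: the allyl group, the methylene end C8, joined by a double bond, and O9, joined by a single bond. O9 has the formal negative charge. C8 bears two hydrogens. The carbon-carbon double bond of the allyl group stands apart from these atoms and is the same on both sides of the arrow.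

Now the alkene, `FC(F)(F)C(F)(F)[CH:1]=[CH2:2]`. C1 and C2 are joined by a double bond. C1 bears one hydrogen and the pentafluoroethyl group, whose carbon next to C1 has two fluorines and whose outer carbon has three. C2 is a methylene end with two hydrogens.

Between these partners, the bond C8-C1 forms, linking the methylene end of the nitrone to the substituted alkene carbon. The bond O9-C2 forms too, linking the oxygen to the methylene end of the alkene. C8-N5 drops to a single bond, and C1-C2 drops to a single bond. At the saddle point the reacting atoms form a ring of five atoms, and the transition state is exo.

What is new in `C=CC[N:5]1[CH2:8][C@H:1](C(F)(F)C(F)(F)F)[CH2:2][O:9]1` is a saturated ring of five atoms, with formal charges on neither N5 nor O9. C1 is now a ring carbon bearing the pentafluoroethyl group and one hydrogen, drawn with a defined configuration.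

Both barriers are electronic energies in the gas phase, counted from the complex of the two partners, on geometries from B3LYP-D3(BJ)/def2-SVP. From the separated molecules this step's barrier at B3LYP-D3(BJ)/def2-SVP reads 1.9 kcal/mol; they first bind to a complex 8.3 kcal/mol below them, and from that complex the barriers here are counted. The depth of the complex is no sharp number here: in a double-zeta basis close partners borrow each other's basis functions, and that lowers both the complex and the transition state by a few kcal/mol against the separated molecules.

At B3LYP-D3(BJ)/def2-SVP this step's barrier is 10.2 kcal/mol, at B3LYP-D3(BJ)/def2-TZVP 12.7 kcal/mol: a move by +2.5 kcal/mol. Eight of ten of the 386 steps of its class computed alike show a move between +1.7 kcal/mol and +3.1 kcal/mol, with a median of +2.5 kcal/mol: this step lies inside that span. Add the class's median to a barrier at B3LYP-D3(BJ)/def2-SVP: in eight of ten or more of these steps the sum lay within 0.8 kcal/mol of the barrier at B3LYP-D3(BJ)/def2-TZVP; on a next step of the class allow for as much. On this step itself 10.2 kcal/mol with the median added gives 12.7 kcal/mol, 0.0 kcal/mol from the 12.7 kcal/mol at B3LYP-D3(BJ)/def2-TZVP: within that allowance; with nothing added the two barriers lie 2.5 kcal/mol apart; this step is one of the 386 steps counted.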